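We put on the board what the forecaster sees: `N#C[C:6]1=[C:5](C(F)F)[O:3][C:4](=[O:10])[C:8]1=[O:1]>>N#C[C:6]([C:5](C(F)F)=[O:3])=[C:8]=[O:1].[C-:4]#[O+:10]`. The forecaster thought of one molecule expelling carbon monoxide from a five-membered ring. The step drawn here, read from left to right, is a loss of carbon monoxide from a furan-2,3-dione to an alpha-oxoketene.

Let us take the drawing slowly, atom by atom. O3, C4, C8, C6 and C5 make up the five-membered ring. C4 carries the carbonyl oxygen O10, and C8 carries the carbonyl oxygen O1. The cyano group stands on C6 and the difluoromethyl group on C5, and a double bond joins C5 and C6. The two bonds that break, O3-C4 and C4-C8, both end at C4, and that carbon departs with O10 as carbon monoxide. In the fragment left on the board, O3-C5 rises to a double bond, C6-C5 drops to a single bond and C8-C6 rises to a double bond. C8 is now the central carbon of a ketene, with O1 on it.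

Now the reasoning that came from the structures alone. The forecaster reasoned that C4-C8 should be the weaker bond, since it joins two carbonyl carbons. It expected that cleavage to let C8 start building the ketene, with help from the cyano group on C6. The forecaster pictured C4-C8 stretched much further at the transition state. The ring bond O3-C4 should lag, with the departing carbon still leaning on the ring oxygen. The forecaster reasoned that the barrier should owe its height to two bonds that must loosen before the triple bond of carbon monoxide is established. It expected the cyano and difluoromethyl groups to ease that climb by helping the ketene-like fragment. The forecaster judged that the transition state would be central.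

Let us turn to the calculation, and to the saddle point between the two ends, which has a single imaginary frequency of 207i cm-1. Of the stretching of the two breaking bonds in the imaginary mode, C4-C8 makes up 70%. We take the bond from the ring oxygen to C4 next. The structure at the reactant end has O3-C4 at 1.41 Å at the reactant end of the path, and the optimised saddle point has O3-C4 at 2.17 Å at the transition state. The forecast of 1.62 Å for O3-C4 was 0.55 Å too short. Now we move to the bond between the two ring carbonyl carbons. Here the reactant end has C4-C8 at 1.56 Å at the reactant end of the path, and the saddle point has C4-C8 at 2.07 Å at the transition state. The forecast of 2.05 Å for C4-C8 was 0.02 Å too short, which counts as a hit.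

Lengths alone leave us wanting a measure of bond change. Here bond orders are Wiberg bond orders in the IAO basis and charges are IAO charges, at B3LYP-D3(BJ)/def2-SVP. The bond order of O3-C4 at the transition state, 0.18, is smaller than that of C4-C8, 0.37. In the ring fragment we read O3-C5 with a bond order of 1.67 at the transition state, C8-C6 with a bond order of 1.34 and C6-C5 with a bond order of 1.14. The two carbonyl groups show C4-O10 with a bond order of 2.45 and C8-O1 with a bond order of 2.01.

We can write the charges beside these, atom by atom. The departing carbon has C4 with a charge of 0.47 e at the reactant end of the path and C4 with a charge of 0.29 e at the transition state. The ring oxygen has O3 with a charge of -0.29 e at the reactant end of the path and O3 with a charge of -0.38 e at the transition state. The future ketene centre has C8 with a charge of 0.32 e at the reactant end of the path and C8 with a charge of 0.45 e at the transition state.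

Where on the path does this structure stand? O3-C4 has covered 81% of the way to its product bond order, and C4-C8 has covered 58% of the way to its product bond order. The two breaking bonds have made 70% of their change in bond order on average. The blind forecast that the transition state would be central does not hold: this is a late transition state. As for the sequence, along the path C4-C8 lags behind O3-C4. The blind forecast that O3-C4 would lag, with C4-C8 stretched much further, does not hold. Along the path the bonds change in one stage, and the calculation assigns a synchronicity of 0.84 at the transition state.

That leaves the energy of the step, and we should fix our terms before writing any of it down. Here unless something else is named, barriers are counted from the minimum at the reactant end of the path and given in free energy (harmonic, 1 atm), in the gas phase, at M06-2X/def2-TZVP//B3LYP-D3(BJ)/def2-SVP. The overall balance of the step comes to a reaction energy of 1.0 kcal/mol in free energy (harmonic, 1 atm) between the minima at the two ends of the path at M06-2X/def2-TZVP//B3LYP-D3(BJ)/def2-SVP in the gas phase. We also note what a surrounding medium does to the electronic picture. At B3LYP-D3(BJ)/def2-SVP, in electronic energy, the SMD (solvation model based on density) continuum model of toluene in place of the gas phase raises the barrier, counted from the minimum at the reactant end of the path, by 2.4 kcal/mol. At B3LYP-D3(BJ)/def2-SVP, in electronic energy, the SMD (solvation model based on density) continuum model of acetonitrile in place of the gas phase raises the barrier, counted from the minimum at the reactant end of the path, by 4.0 kcal/mol.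

Now the height of the saddle point itself, which we write last on the board. On the geometries optimised at B3LYP-D3(BJ)/def2-SVP, the saddle point's and those of the minima on both sides, the barrier in free energy (harmonic, 1 atm) above the minimum at the reactant end of the path in the gas phase comes to 21.0 kcal/mol at B3LYP-D3(BJ)/def2-SVP, 19.1 kcal/mol at M06-2X/6-311+G(d,p), 22.2 kcal/mol at M06-2X/6-31G(d), 19.8 kcal/mol at ωB97M-V/def2-TZVP and 20.4 kcal/mol at M06-2X/def2-TZVP. The blind forecast of 32.0 kcal/mol for the barrier in free energy (harmonic, 1 atm) above the minimum at the reactant end of the path at M06-2X/def2-TZVP//B3LYP-D3(BJ)/def2-SVP in the gas phase was 11.6 kcal/mol too high.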